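Here is the step on the board: `C[CH:9]=[N+:5]=[N-:7].CC(C)(C)O[C:2](C)=[CH2:4]>>CC(C)(C)O[C@:2]1(C)[N:7]=[N:5][C@@H:9](C)[CH2:4]1`. Let us read the left side atom by atom. In `C[CH:9]=[N+:5]=[N-:7]`, C9 bears a methyl group and one hydrogen, and it is doubly bonded to N5. N5 carries a formal positive charge and is doubly bonded to the terminal N7, which carries a formal negative charge. C9 and N7 are the two ends of this chain of three atoms. In `[CH2:4]=[C:2](C)OC(C)(C)C`, C2 bears a methyl group and the oxygen of a tert-butoxy group, and it is doubly bonded to C4. C4 is a methylene end with two hydrogens. So the oxygen sits directly on C2, and C4 carries no group of its own.

Now the right side. C9-C4 is a new bond, N7-C2 is a new bond, and they close a ring of five atoms: C2, N7, N5, C9 and C4. C9-N5 drops to a single bond, and C4-C2 drops to a single bond. C2 now carries its methyl group, the tert-butoxy oxygen, N7 and C4. C9 carries its methyl group, its hydrogen, N5 and C4. Both are stereocentres as drawn.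

The step drawn here, read from left to right, is a 1,3-dipolar cycloaddition of a diazo compound to an alkene.

We want numbers on this path, and two conventions go on the board beside the drawing. For all that comes, unless something else is named, an energy here is an electronic energy at B3LYP-D3(BJ)/def2-SVP in the gas phase and a barrier is counted from the complex of the two partners. Charges are IAO charges and bond orders are Wiberg bond orders in the IAO basis.

We put our eye on C9-C4 and N7-C2. 24% of the way along the stretch of the path in which the bonds change, the electronic energy at B3LYP-D3(BJ)/def2-SVP in the gas phase lies 19.1 kcal/mol above the complex of the two partners; C9-C4 measures 2.34 Å (bond order 0.22), N7-C2 measures 2.43 Å (0.16).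

Where does the transition state lie? 34% of the stretch of the path in which the bonds change lies before the transition state.

And in bond order, how far have the two forming bonds come there? At the transition state the two forming bonds stand, on average, at 32% of their change in bond order; under 40% counts as early and over 60% as late, so it is early; the per cent of the stretch measures something else, the place on the way.

How high is the barrier? The saddle point carries a barrier of 20.6 kcal/mol in electronic energy above the complex of the two partners at B3LYP-D3(BJ)/def2-SVP in the gas phase. Right beside it stands a barrier of 23.4 kcal/mol in electronic energy above the complex of the two partners at ωB97M-V/def2-TZVP//B3LYP-D3(BJ)/def2-SVP in the gas phase.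

The path runs in one stage.

We go on along the path and put our eye on the same two pairs of atoms, C9-C4 and N7-C2. 98% of the way along the stretch of the path in which the bonds change, the electronic energy at B3LYP-D3(BJ)/def2-SVP in the gas phase lies 20.2 kcal/mol below the complex of the two partners; C9-C4 measures 1.55 Å (bond order 0.98), N7-C2 measures 1.68 Å (0.82).

From the point at 98% of that stretch the energy has 6.3 kcal/mol yet to fall to the minimum at the product end of the path. The calculation gives a reaction energy that comes to -26.5 kcal/mol in electronic energy between the minima at the two ends of the path at B3LYP-D3(BJ)/def2-SVP in the gas phase. With the geometries unchanged, a better level, ωB97M-V/def2-TZVP, gives this step a reaction energy of -34.2 kcal/mol.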